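`C[c:1]1[cH:3][cH:4]c(=O)o[cH:5]1.CC(C)(C)[C:9]#[CH:8]>>CC(C)(C)[C:9]1=[CH:8][C@H:5]2OC(=O)[C@@H:4]1[CH:3]=[C:1]2C`

`O=c1o[cH:5][c:1](C(F)(F)F)[cH:3][cH:4]1.CC(C)(C)[C:9]#[CH:8]>>CC(C)(C)[C:9]1=[CH:8][C@H:5]2OC(=O)[C@@H:4]1[CH:3]=[C:1]2C(F)(F)F`

As drawn, from left to right, either reaction is a Diels-Alder reaction of a 2-pyrone with an alkyne.

Same in both: the alkyne, and the pyrone skeleton it meets. The alkyne is terminal, with a tert-butyl group on C9 and a hydrogen on C8. The pyrone ring has six atoms, five carbons and one oxygen, and a carbonyl group stands next to the ring oxygen. Its diene runs C5, C1, C3, C4, with C5 bonded to the ring oxygen and C4 to the carbonyl carbon.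

For the methyl member and the trifluoromethyl member alike, two new bonds form, C4-C9 and C5-C8, and nothing breaks as drawn. C1-C5 and C4-C3 each drop to a single bond, C3-C1 rises to a double bond, and C9-C8 drops from a triple to a double bond.

The one change is the group on C1: a methyl group in the methyl member, a trifluoromethyl group in the trifluoromethyl member. C1 itself gains no new bond to the alkyne. It is bonded directly to C5, one of the two ring atoms that does, which puts the group next to a reacting atom.

Each product is a bicycle with C4 and C5 as bridgeheads. Three bridges of two atoms each join them: the C3-C1 double bond, the C9-C8 double bond, and the ring oxygen with the carbonyl carbon. The varied group stays on C1 and the tert-butyl group on C9.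

The two barriers have the same kind of zero: the separated molecules; no lower barrier is named where the two lie within 1.0 kcal/mol; both media use one set of geometries, optimised in the gas phase; the numbers compared are electronic energies at B3LYP-D3(BJ)/def2-SVP.

In the gas phase the barrier is 18.5 kcal/mol for the methyl member and 17.1 kcal/mol for the trifluoromethyl member; between the two lies a gap of 1.4 kcal/mol, the trifluoromethyl member being the lower.

In a conductor-like polarizable continuum model of toluene one finds a barrier of 19.0 kcal/mol for the methyl member and of 17.5 kcal/mol for the trifluoromethyl member: the two lie 1.5 kcal/mol apart, and the trifluoromethyl member has the lower barrier.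

The change from the gas phase to the conductor-like model of toluene moves the methyl member's barrier by +0.5 kcal/mol and the trifluoromethyl member's by +0.4 kcal/mol; the trifluoromethyl member's barrier less the methyl member's makes a gap of -1.4 kcal/mol before the change and of -1.5 kcal/mol after, a move of 0.1 kcal/mol.

Across 550 counted pairs of 320 reactions in this class, the sizes of the moves have these medians: 0.7 kcal/mol for a barrier, 0.2 kcal/mol for a gap; for eight of ten gaps the move is 0.5 kcal/mol or less; taken over the 355 pairs whose gap is called in the gas phase: the same order in the conductor-like model of toluene in 331, the other order in none, too close to call in 24; this pair is one of those counted.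

Where a further pair of the class comes in, the gap in the gas phase carries over to the conductor-like model of toluene as it is, within 0.5 kcal/mol in eight cases of ten; a barrier by itself moves by 0.7 kcal/mol in the median, at least twice as far as a gap (0.2 kcal/mol); these numbers are on the change of medium alone, not on how true the continuum model is.

For this pair the gap's move is 0.1 kcal/mol: within the 0.5 kcal/mol that covers eight cases of ten; and the order stands: the lower barrier is the trifluoromethyl member's in the gas phase and in the conductor-like model of toluene.

How often such an estimate holds was counted on some computed cases of the class; for further cases it may hold less often.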